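The sulfine `CC(C)/[CH:8]=[S+:1]/[O-:3]` and the alkyne `[CH:9]#[C:7]CC(F)(F)F` can combine in two ways, and the fork lies in which alkyne carbon goes to which end of the sulfine. The sulfine is a chain of three atoms: C8, which carries an isopropyl group and a hydrogen, is double-bonded to S1, and S1 is bonded to O3. The alkyne has two distinct ends: C7 carries the trifluoroethyl group and C9 carries a hydrogen. The two ends of the chain, C8 and O3, each take one alkyne carbon, and there are two ways of handing these carbons out.

One path is drawn as `CC(C)/[CH:8]=[S+:1]/[O-:3].FC(F)(F)C[C:7]#[CH:9]>>CC(C)[C@H:8]1[S:1][O:3][C:7](CC(F)(F)F)=[CH:9]1`. The substituted carbon at oxygen path: this sulfine has two forms, and this step starts from the one with the larger group on carbon across from the oxygen; its barrier and reaction energy count from that form alone. On this path C8-C9 forms and O3-C7 forms. The product `CC(C)[C@@H:8]1[CH:9]=[C:7](CC(F)(F)F)[O:3][S:1]1` has a five-membered ring in the sequence C8, S1, O3, C7, C9, with the ring double bond between C7 and C9 and the substituted carbon C7 bonded directly to O3.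

The other path is drawn as `CC(C)/[CH:8]=[S+:1]/[O-:3].FC(F)(F)C[C:7]#[CH:9]>>CC(C)[C@H:8]1[S:1][O:3][CH:9]=[C:7]1CC(F)(F)F`. The substituted carbon at carbon path: this sulfine has two forms, and this step starts from the one with the larger group on carbon across from the oxygen; its barrier and reaction energy count from that form alone. Here C8-C7 forms and O3-C9 forms. The product `CC(C)[C@H:8]1[S:1][O:3][CH:9]=[C:7]1CC(F)(F)F` again has a five-membered ring, now in the sequence C8, S1, O3, C9, C7, and C7 with its trifluoroethyl group is bonded to C8, the carbon with the isopropyl group.

On both paths two bonds form, C8-S1 drops to a single bond and C7-C9 drops from a triple to a double bond. Both products keep the link between S1 and O3, and what differs is the place of C7 and C9 in the ring.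

By bond order is meant the Wiberg bond order in the IAO basis, by charge the IAO charge, at B3LYP-D3(BJ)/def2-SVP. Three questions are open. How far has each new bond come at each transition state? How high is each barrier? Which atoms carry different charges at the two transition states?

At the transition state of each path the reacting atoms form a ring of five atoms. The transition state is early in both paths. The new bonds give the progress of each path: C8-C9 stands at 36% of its change in bond order at the transition state of the substituted carbon at oxygen path, and O3-C7 stands at 23% of its change in bond order. On the other side of the fork, C8-C7 stands at 31% of its change in bond order at the transition state of the substituted carbon at carbon path, and O3-C9 stands at 29% of its change in bond order. At the transition state of the substituted carbon at carbon path, C8-C7 and O3-C9 are about equally far along.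

With both transition states described, the question of their height comes next. Energies are given in electronic energy at ωB97M-V/def2-TZVP//B3LYP-D3(BJ)/def2-SVP in the gas phase and a barrier is counted from the separated molecules, unless something else is named. Between the two paths, going from the substituted carbon at carbon path to the substituted carbon at oxygen path lowers the barrier in electronic energy above the separated molecules at ωB97M-V/def2-TZVP//B3LYP-D3(BJ)/def2-SVP in the gas phase by 3.0 kcal/mol, from 22.2 kcal/mol to 19.2 kcal/mol. The substituted carbon at oxygen path is favoured over the substituted carbon at carbon path, of the paths computed. The calculation that supplied the geometries has its own pair of numbers: the barrier in electronic energy above the separated molecules at B3LYP-D3(BJ)/def2-SVP in the gas phase on the substituted carbon at carbon path, 11.6 kcal/mol, is higher than that on the substituted carbon at oxygen path, 8.9 kcal/mol. Each path ends in its ring product, and the reaction energy in electronic energy between the separate, relaxed molecules of the two sides at ωB97M-V/def2-TZVP//B3LYP-D3(BJ)/def2-SVP in the gas phase on the substituted carbon at carbon path, -54.2 kcal/mol, and that on the substituted carbon at oxygen path, -55.0 kcal/mol, are about the same.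

The charges at the two transition states remain to be compared, atom by atom. At the carbon of the sulfine, the charge on C8 at the transition state of the substituted carbon at carbon path, -0.28 e, and that at the transition state of the substituted carbon at oxygen path, -0.26 e, are about the same. At the alkyne carbons the calculation places a charge of 0.05 e on C7 at the transition state of the substituted carbon at oxygen path and a charge of -0.24 e on C9. The same two atoms on the other path carry a charge of -0.10 e on C7 at the transition state of the substituted carbon at carbon path and a charge of -0.11 e on C9. The oxygen of the sulfine comes next: the charge on O3 at the transition state of the substituted carbon at oxygen path, -0.73 e, is more negative than that at the transition state of the substituted carbon at carbon path, -0.69 e. Does the charge on O3 at the transition state go along with the barrier in this pair? In this pair the lower barrier in electronic energy above the separated molecules at ωB97M-V/def2-TZVP//B3LYP-D3(BJ)/def2-SVP in the gas phase goes with the more negative charge on O3 at the transition state.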